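Start with the five-membered ring of `CC[n:5]1[n:3][c:6](C2CCCC2)[o:4][c:7]1=O`, which runs N5, N3, C6, O4, C7 and back to N5. An ethyl group sits on N5 and a cyclopentyl group on C6, while C7 carries a carbonyl oxygen outside the ring. N3 has no substituent, and the reactant is drawn without formal charges. The whole step as drawn: `CC[n:5]1[n:3][c:6](C2CCCC2)[o:4][c:7]1=O>>CC[N-:5][N+:3]#[C:6]C1CCCC1.O=[C:7]=[O:4]`. The step drawn here, read from left to right, is a loss of carbon dioxide from a 1,3,4-oxadiazol-2(3H)-one to a nitrile imine. Two ring bonds break, C6-O4 and N5-C7. These two cuts leave N5, N3 and C6 in one fragment, and C7, O4 and the carbonyl oxygen in the other. In `CC[N-:5][N+:3]#[C:6]C1CCCC1`, C6-N3, drawn as a double bond in the ring, is a triple bond. C6 bears the cyclopentyl group as its one substituent, N3 carries a formal positive charge, and N5 carries its ethyl group and a formal negative charge. In `O=[C:7]=[O:4]`, C7-O4 has become a double bond, and C7 has two double bonds to oxygen. Geometries from B3LYP-D3(BJ)/def2-SVP; on them electronic energies in the gas phase, barriers from the reactant at its lowest located minimum. From B3LYP-D3(BJ)/def2-SVP to ωB97M-V/def2-TZVP this step's barrier goes from 51.6 kcal/mol to 56.9 kcal/mol: by +5.3 kcal/mol. In its class the 111 steps computed alike have a median move of +5.7 kcal/mol; eight of ten moves range from +5.0 kcal/mol to +6.7 kcal/mol: this step lies inside that span. On a next step computed alike the B3LYP-D3(BJ)/def2-SVP barrier and the class's median together estimate the barrier that ωB97M-V/def2-TZVP would give, allowance 1.0 kcal/mol: eight of ten or more of the steps counted came within the allowance. With no median added, this step's two barriers, 51.6 kcal/mol and 56.9 kcal/mol, are 5.3 kcal/mol apart; the sum with the median is 57.3 kcal/mol, 0.4 kcal/mol the distance left: within the allowance. The 111 steps counted include this step.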